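`[N-:7]=[N+:4]=[O:9].CC(C)(C)OC(=O)[CH:3]=[CH2:5]>>CC(C)(C)OC(=O)[C@H:3]1[O:9][N:4]=[N:7][CH2:5]1`

`[N-:7]=[N+:4]=[O:9].C1CC1[CH:3]=[CH2:5]>>C1CC1[C@@H:3]1[O:9][N:4]=[N:7][CH2:5]1`

Taken from left to right as drawn, each of the two reactions is a 1,3-dipolar cycloaddition of nitrous oxide to an alkene.

One swap separates the two drawings: the tert-butoxycarbonyl group of the tert-butoxycarbonyl member is a cyclopropyl group in the cyclopropyl member. Now the left-hand side. Both members start from nitrous oxide, drawn with N7 doubly bonded to N4 and N4 doubly bonded to O9, with a negative formal charge on N7 and a positive one on N4. Its partner is a monosubstituted alkene with the double bond C3-C5, where C5 is the unsubstituted methylene end. The right-hand side is one neutral molecule, a five-membered ring that runs C3, O9, N4, N7, C5 and back to C3. Same bond changes in both members: O9-C3 and N7-C5 are the two new bonds, O9-N4 drops to a single bond, C3-C5 drops to a single bond, and both formal charges are gone. Now the position of the swapped group. It sits on C3 on both sides, directly on an atom whose bonds change. In the tert-butoxycarbonyl member, the carbonyl carbon is bonded to C3, and the tert-butyl end is attached through the ester oxygen. In the cyclopropyl member, a carbon of the three-membered ring is bonded to C3.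

For both members the reaction energy is taken between the separate, relaxed molecules of the two sides, right-hand side less left-hand side; the same structures, optimised at B3LYP-D3(BJ)/def2-SVP, are used for both kinds of energy, and the harmonic frequencies come from that level; neither the level nor the medium changes: each number is a reaction energy at B3LYP-D3(BJ)/def2-SVP in the gas phase; a difference of 1.0 kcal/mol or less is too close to call; above that, the lower reaction energy is the more negative or less positive one; in the zero-point-corrected energy each molecule's electronic energy is raised by the zero-point energy of its harmonic vibrations.

In electronic energy, -4.5 kcal/mol is computed as the reaction energy of the tert-butoxycarbonyl member, -8.5 kcal/mol as that of the cyclopropyl member; the cyclopropyl member's reaction energy is the lower of the two, by 4.0 kcal/mol.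

The tert-butoxycarbonyl member has a reaction energy of -1.6 kcal/mol in the zero-point-corrected energy, the cyclopropyl member one of -5.1 kcal/mol; the difference comes to 3.5 kcal/mol, and the lower value belongs to the cyclopropyl member.

The difference, the cyclopropyl member's reaction energy less the tert-butoxycarbonyl member's, is what a formal exchange would cost or give: the cyclopropyl member's reaction forwards together with the tert-butoxycarbonyl member's backwards.

The tert-butoxycarbonyl member's reaction energy shifts by +2.9 kcal/mol between electronic energy and the zero-point-corrected energy; the cyclopropyl member's shifts by +3.4 kcal/mol; with its sign, the difference is -4.0 kcal/mol before and -3.5 kcal/mol after the change, 0.5 kcal/mol apart.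

In this class, where 242 pairs of 211 reactions are counted, by size, reaction energies shift by 3.2 kcal/mol in the median and differences change by 0.2 kcal/mol; eight in ten differences change by no more than 0.3 kcal/mol; a lower member can be named in electronic energy in 177 pairs: in the zero-point-corrected energy the same member is lower in 172, the other in none, and the call is too close in 5; this pair was itself counted for the class.

For one more pair from the class, take the difference in the zero-point-corrected energy to be its value in electronic energy: within 0.3 kcal/mol of that value eight times out of ten; of the 177 ranked pairs the ranking survives in 172; for a single reaction energy the median shift is 3.2 kcal/mol: at least twice a difference's 0.2 kcal/mol; agreement between the two settings is counted; the accuracy of the harmonic treatment is a separate matter.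

Carried over unchanged, this pair's difference would be off by 0.5 kcal/mol, outside the 0.3 kcal/mol allowed; the ranking is the same both times: the cyclopropyl member lies lower in electronic energy and in the zero-point-corrected energy.

How often such an estimate holds was counted on some computed cases of the class; for further cases it may hold less often.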